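What could the forecaster see, and what stayed hidden from it? It saw the ketone `COc1ccc([C:5]2=[CH:2][CH2:6][C:4](=[O:8])[CH2:7]2)cc1`: a five-membered ring in which the carbonyl carbon C4 carries O8 and is bonded to C6 and to C7. A double bond joins C5 and C2, and the methoxyphenyl group stands on C5. It saw the products as well, the diene `COc1ccc([C:5]([CH:2]=[CH2:6])=[CH2:7])cc1` and carbon monoxide `[C-:4]#[O+:8]`. It was also told which bonds change. C6-C4 and C7-C4 break, and C4 leaves the ring with O8 still attached. As drawn, C6-C2 and C5-C7 rise to double bonds, while C2-C5 drops to a single bond. It saw no energy, no distance and nothing of the path between the two ends.

What has to be known before anything else? The height of the climb, for a start. The forecaster reasoned that two strong carbon-carbon sigma bonds would be stretched at once. It argued that the gain from the diene and from the triple bond of carbon monoxide would arrive only at the end of the path. The forecaster judged the height of the barrier from that mismatch of cost and gain.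

And how would the two breaking bonds differ? The forecaster reasoned that the methoxyphenyl group on C5 would help C7-C4, in the mistaken belief that radical-like character developing at C7 and C5 would spread into the aromatic ring; a radical at C7 is in fact shared with C2, not with the middle allyl carbon C5 or its aryl group. By the same mistake it expected no such help for C6-C4, although a radical at C6 is the one that can spread through C5 into the aromatic ring. The forecaster concluded that C7-C4 should be the longer of the two at the transition state. Both should be partly broken there. The transition state as a whole was expected to lie roughly midway between the closed ring and the separated fragments.

What does the calculation say to each of these? Every height needs its terms: the level is ωB97M-V/def2-TZVP//B3LYP-D3(BJ)/def2-SVP in the gas phase and the energies are given in free energy (low modes after Grimme, 1 atm), unless something else is named; a barrier is counted from the minimum at the reactant end of the path. The balance between the two ends comes in as a 19.8 kcal/mol reaction energy in free energy (low modes after Grimme, 1 atm) between the minima at the two ends of the path at ωB97M-V/def2-TZVP//B3LYP-D3(BJ)/def2-SVP in the gas phase. How high is the pass between them? The climb comes out as a 54.2 kcal/mol barrier in free energy (low modes after Grimme, 1 atm) above the minimum at the reactant end of the path at ωB97M-V/def2-TZVP//B3LYP-D3(BJ)/def2-SVP in the gas phase. The blind forecast of 43.0 kcal/mol for the barrier in free energy (low modes after Grimme, 1 atm) above the minimum at the reactant end of the path at ωB97M-V/def2-TZVP//B3LYP-D3(BJ)/def2-SVP in the gas phase came out 11.2 kcal/mol too low.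

A barrier alone gives no geometry, so the bonds have to be taken one at a time. Take the bond to C6. The path starts from C6-C4 at 1.53 Å at the reactant end of the path and arrives at C6-C4 at 2.17 Å at the transition state. The forecast of 2.05 Å for C6-C4 came out 0.12 Å too short, which counts as a hit. The bond to C7 needs the same check. The optimised structures give C7-C4 at 1.53 Å at the reactant end of the path and then C7-C4 at 2.07 Å at the transition state. For this second bond, the forecast of 2.20 Å for C7-C4 came out 0.13 Å too long, which counts as a hit. Set side by side, C7-C4 at the transition state, 2.07 Å, is shorter than C6-C4, 2.17 Å. The forecast that C7-C4 would be the longer of the two does not hold.

Distances leave open how much bonding remains, and that has to be asked separately. What do the bond orders say? The charges are IAO charges and the bond orders are of Wiberg's kind, in the IAO basis, at B3LYP-D3(BJ)/def2-SVP. The two bonds to C4 stand as C6-C4 with a bond order of 0.38 at the transition state and C7-C4 with a bond order of 0.44. What has happened meanwhile in the four carbons that stay behind? Their bonds appear as C6-C2 with a bond order of 1.46, C5-C7 with a bond order of 1.36 and C2-C5 with a bond order of 1.36. The departing unit has C4-O8 with a bond order of 2.25. Its carbon can be followed by charge too, from C4 with a charge of 0.40 e at the reactant end of the path to C4 with a charge of 0.21 e at the transition state.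

One question remains: how many stages does the path have, and where on it does the transition state stand? Along the path the bonds change in one stage. C6-C4 has covered 61% of the way to its product bond order at the transition state, and C7-C4 has covered 55% of the way to its product bond order. The two breaking bonds have made 58% of their change in bond order on average. The blind forecast that the transition state would be central holds: this is a central transition state.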